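`C[C:4](C)(C(=O)C(F)(F)F)[C:9](=O)[N:5]=[N+:3]=[N-:7]>>C[C:4](C)(C(=O)C(F)(F)F)[N:5]=[C:9]=O.[N:3]#[N:7]`

`CC(=O)OC[C:4](C)(C)[C:9](=O)[N:5]=[N+:3]=[N-:7]>>CC(=O)OC[C:4](C)(C)[N:5]=[C:9]=O.[N:3]#[N:7]`

One class holds both reactions shown: taken from left to right as drawn, either one is a Curtius rearrangement.

A single group separates the two structures: the trifluoroacetyl member carries a trifluoroacetyl group on C4, and the acetoxymethyl member carries an acetoxymethyl group there. The left-hand side of each reaction holds one molecule, a carbonyl azide: C4 is bonded to the carbonyl carbon C9, and C9 bears the three-nitrogen chain N5, N3, N7. The right-hand side holds two molecules: an isocyanate, in which C4 carries N5 and N5 is joined to C9, and a nitrogen molecule made of N3 and N7. In both reactions the right-hand side has a new bond, C4-N5, that is absent on the left-hand side. C4-C9 is gone from the right-hand side, and so is N5-N3. C9-N5, a single bond on the left-hand side, rises to a double bond. N3-N7, drawn double on the left-hand side, is a triple bond on the right-hand side. On both sides of each reaction the varied group stands directly on C4, an atom whose bonds change: on the left-hand side it shares C4 with C9, and on the right-hand side with N5.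

Right-hand side less left-hand side, taken between the separate, relaxed molecules of the two sides: that is either member's reaction energy; gas phase and electronic energy are common to the four reaction energies; at neither level is a structure relaxed again: reactants and products stand as optimised at B3LYP-D3(BJ)/def2-SVP; reaction energies are ranked with their signs, the more negative being the lower, and not ranked at 1.0 kcal/mol or less apart.

At B3LYP/def2-SVP the reaction energy of the trifluoroacetyl member is -47.9 kcal/mol and that of the acetoxymethyl member -50.4 kcal/mol; the difference comes to 2.5 kcal/mol, and the lower value belongs to the acetoxymethyl member.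

For the reaction energy at B3LYP-D3(BJ)/def2-SVP the calculation returns -44.2 kcal/mol for the trifluoroacetyl member and -46.1 kcal/mol for the acetoxymethyl member: a difference of 1.9 kcal/mol, and the acetoxymethyl member lies lower.

The difference, the acetoxymethyl member's reaction energy less the trifluoroacetyl member's, is itself a reaction energy: that of a formal exchange, the acetoxymethyl member's reaction run forwards and the trifluoroacetyl member's run backwards.

The step from B3LYP/def2-SVP to B3LYP-D3(BJ)/def2-SVP changes the reaction energy of the trifluoroacetyl member by +3.7 kcal/mol and that of the acetoxymethyl member by +4.3 kcal/mol; that takes the difference from -2.5 kcal/mol to -1.9 kcal/mol: a change of 0.6 kcal/mol.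

For 297 pairs from 203 reactions of the class, by size, reaction energies shift by 3.1 kcal/mol in the median and differences change by 0.3 kcal/mol; eight in ten differences change by no more than 1.0 kcal/mol; a lower member is named at B3LYP/def2-SVP in 145 pairs; at B3LYP-D3(BJ)/def2-SVP that member stays lower in 126, gives way in none, and the call is too close in 19; that count includes this pair.

Looking ahead to the next pair of this class, no correction is applied: the difference at B3LYP/def2-SVP is taken over at B3LYP-D3(BJ)/def2-SVP, and eight times out of ten that misses by 1.0 kcal/mol or less; the ranking is kept in 126 of 145 ranked pairs; the 0.3 kcal/mol of a difference compares with 3.1 kcal/mol for a reaction energy on its own: at least double; the 1.0 kcal/mol reflects how the differences scatter, not how accurate either level is.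

Held against that rule, this pair's difference changes by 0.6 kcal/mol, within the rule's 1.0 kcal/mol; the acetoxymethyl member stays the lower member, at B3LYP/def2-SVP and at B3LYP-D3(BJ)/def2-SVP.

How often such an estimate holds was counted on some computed cases of the class; for further cases it may hold less often.

For steps of this kind the more reliable ωB97M-V/def2-TZVP puts the reaction energy about 9 kcal/mol lower than B3LYP-D3(BJ)/def2-SVP does.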